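`C[C:3](=O)[C:1](C)(O)[NH:7][NH2:9]`

C1 of the reactant carries a methyl group, a hydroxyl group and N7 of a hydrazino group, and its neighbour C3 is the carbonyl carbon of an acetyl group: `C[C:3](=O)[C:1](C)(O)[NH:7][NH2:9]>>C[C:3](=O)[NH2:9].[H]/[N:7]=[C:1](\C)O`. A carbon-nitrogen bond forms, a carbon-carbon bond breaks, a nitrogen-nitrogen bond breaks and a carbon-nitrogen single bond becomes a double bond: this step and the other members of its class, steps that start from one molecule, taken from a public data set and computed anew, share this pattern of bonds. In the steps of one class the same bonds change and the same ones share an atom; the members have at most 9 non-hydrogen atoms. The reactant `C[C:3](=O)[C:1](C)(O)[NH:7][NH2:9]` is one open-chain molecule, and its four reacting atoms lie in the sequence C3, C1, N7, N9. N7 bears one hydrogen and links C1 to N9, the terminal amino nitrogen, which bears two. C3 bears a methyl group and the carbonyl oxygen. C1-C3 breaks, which severs the chain between the two carbon atoms. N7-N9 breaks as well, which severs it between the two nitrogen atoms. C3-N9 forms, joining the terminal nitrogen to the carbonyl carbon, and C1-N7 rises to a double bond. At the saddle point the reacting atoms C1, C3, N9 and N7 form a ring of four atoms. One molecule gives two: the amide `C[C:3]([NH2:9])=O`, whose C3 now bears N9, and `[H]/[N:7]=[C:1](\C)O`, in which C1, bearing its methyl and hydroxyl groups, is doubly bound to N7. Both barriers count from the minimum at the reactant end of the path, at B3LYP-D3(BJ)/def2-SVP in the gas phase, with geometries and harmonic frequencies of that level; in this class one molecule passes through the saddle point. At absolute zero the vibrations still hold energy, the zero-point energy; its change up to the saddle point corrects the electronic barrier. This step's barrier goes from 54.6 kcal/mol in electronic energy to 52.5 kcal/mol with zero-point energy: by -2.1 kcal/mol. In the 55 steps counted for this class the median correction is -3.0 kcal/mol, four in five from -3.9 kcal/mol to -1.9 kcal/mol; this step's correction lies inside that range. A margin of 1.1 kcal/mol around the electronic barrier less 3.0 kcal/mol took in at least four in five of these steps: keep it for a further step. Here: 54.6 kcal/mol less 3.0 kcal/mol leaves 51.6 kcal/mol, against 52.5 kcal/mol computed: 0.9 kcal/mol apart, inside the margin.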